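Two unlike ends would strike anyone who reads this drawing the way our forecaster did. Here it is on the board: `c1coc([C:9](CCC/[CH:5]=[CH:6]/[CH:8]=[CH2:7])=[CH2:1])c1>>c1coc([C@@:9]23CCC[C@@H:5]2[CH:6]=[CH:8][CH2:7][CH2:1]3)c1`. As drawn, from left to right, this step is an intramolecular Diels-Alder reaction.

Let us read the drawing slowly. C9 carries the furyl group and the tether, and its double bond runs to the methylene end C1. The tether is a chain of three methylene carbons, and it reaches C5. From C5 the diene runs through C6 and C8 to the methylene end C7. C7-C1 forms, C5-C9 forms, and C8-C6 rises to a double bond, while C7-C8, C6-C5 and C1-C9 drop to single bonds. The product has a six-membered ring fused to a five-membered ring, with the furyl group on a fusion carbon.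

Now the forecaster's reasoning, as we would retell it at this board. The forecaster reasoned that bond making between two substituted carbons would be deferred, and it expected C5-C9 to be the long, lagging bond at the transition state. It reasoned that two unsubstituted methylene ends would bond more readily, and that C7-C1 would be the shorter of the two. The forecaster judged the electronic match between diene and alkene to be weak. It reasoned that the tether would spare part of the cost of bringing the two ends together, and that closing the five-membered ring would add some cost back. From these two thoughts it guessed a barrier. The forecaster reasoned that both forming bonds would still be long and the diene only partly flattened, and it concluded that the transition state would be central.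

We turn to the calculation, and from here on energies are given in enthalpy at ωB97M-V/def2-TZVP//B3LYP-D3(BJ)/def2-SVP in the gas phase, unless something else is named, and a barrier is counted from the reactant at its lowest located minimum. For the whole step the calculation has a -33.2 kcal/mol reaction energy in enthalpy between the separate, relaxed molecules of the two sides at ωB97M-V/def2-TZVP//B3LYP-D3(BJ)/def2-SVP in the gas phase. The climb itself comes out as a barrier of 28.1 kcal/mol in enthalpy above the reactant at its lowest located minimum at ωB97M-V/def2-TZVP//B3LYP-D3(BJ)/def2-SVP in the gas phase. The blind forecast of 26.0 kcal/mol for the barrier in enthalpy above the reactant at its lowest located minimum at ωB97M-V/def2-TZVP//B3LYP-D3(BJ)/def2-SVP in the gas phase was 2.1 kcal/mol too low.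

Next we look at the saddle point, which has a cis ring fusion. The optimised structure has a C7-C1 distance of 2.05 Å at the transition state. The forecast of 2.12 Å for C7-C1 was 0.07 Å too long, which counts as a hit. The other new bond comes in with a C5-C9 distance of 2.51 Å. The forecast of 2.50 Å for C5-C9 was 0.01 Å too short, which counts as a hit. For scale, the path ends with a C7-C1 distance of 1.53 Å at the product end of the path and a C5-C9 distance of 1.57 Å.

How far has each bond come? For that we need a second measure, and here charges are IAO charges and bond orders are Wiberg bond orders in the IAO basis, at B3LYP-D3(BJ)/def2-SVP. Along the diene chain the saddle point has a bond order of 1.37 for C8-C6 at the transition state, a bond order of 1.42 for C7-C8 and a bond order of 1.54 for C6-C5. The alkene bond shows a bond order of 1.40 for C1-C9. The forming bonds carry a bond order of 0.49 for C7-C1 and a bond order of 0.24 for C5-C9. C7-C1 has made 48% of its change in bond order, and C5-C9 has made 24% of its change in bond order. The two forming bonds have made 36% of their change in bond order on average. Along the path the bonds change in one stage, and along the path C7-C1 changes before C5-C9. As to the look of the transition state, the blind forecast that the transition state would be central does not hold: the saddle point is early.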